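Student: How high is the barrier for this four-membered ring to open, and what does its transition state look like?

Tutor: Let us begin with what the forecaster could see, and what it could not. It had no number of the calculation. It had the structures, the bonds that change, the level and the medium. The step as drawn is `CO[C:6]1=[CH:7][C@@H:3](OC(C)(C)C)[C:4]1=O>>CO[C:6](/[CH:7]=[CH:3]/OC(C)(C)C)=[C:4]=O`. The step drawn here, read from left to right, is an electrocyclic ring opening of a cyclobutenone to a vinylketene.

Now read the structures. The ring of the reactant holds four carbons: C3, C4, C6 and C7. C4 bears the carbonyl oxygen, C3 bears the tert-butoxy group, and C6 bears the methoxy group. Across the arrow, C4-C3 breaks, and no new bond forms. C4-C6 rises to a double bond, C7-C3 rises to a double bond, and C6-C7 drops to a single bond. C4 ends up as the central carbon of the ketene.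

From there the forecaster reasoned that the tert-butoxy group on C3 would rotate outward and ease the opening. It expected the methoxy group on C6 to give a smaller stabilization of the same sign. The barrier was expected to come out below that of the parent ring. For the breaking bond, the forecaster expected a stretch past a normal single bond that would stop short of the open product. The forecaster judged that the donors would favour the open ketene and that the step would be near thermoneutral or mildly exothermic. The forecaster concluded that the transition state would sit midway between the two ends.

Now to the calculation, and first the energies. Here barriers are counted from the minimum at the reactant end of the path; unless something else is named they are given in electronic energy, in the gas phase, at ωB97M-V/def2-TZVP//B3LYP-D3(BJ)/def2-SVP. For this opening the calculation gives a 28.8 kcal/mol barrier in electronic energy above the minimum at the reactant end of the path at ωB97M-V/def2-TZVP//B3LYP-D3(BJ)/def2-SVP in the gas phase. The blind forecast of 23.0 kcal/mol for the barrier in electronic energy above the minimum at the reactant end of the path at ωB97M-V/def2-TZVP//B3LYP-D3(BJ)/def2-SVP in the gas phase came out 5.8 kcal/mol too low.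

The path has a single stage. The two ends of that path are separated by a reaction energy of 12.3 kcal/mol in electronic energy between the minima at the two ends of the path at ωB97M-V/def2-TZVP//B3LYP-D3(BJ)/def2-SVP in the gas phase. At this level and between these minima the opening is uphill, so the forecast of a near thermoneutral or mildly exothermic step put the reaction energy too low.

Next comes the bond that breaks. The ring starts with C4-C3 measuring 1.57 Å at the reactant end of the path, and the optimised saddle point has C4-C3 measuring 2.18 Å at the transition state. The forecast of 2.08 Å for C4-C3 came out 0.10 Å too short, which counts as a hit.

That leaves the electrons. The charges are IAO charges and the bond orders are of Wiberg's kind, in the IAO basis, at B3LYP-D3(BJ)/def2-SVP. The carbonyl end of the breaking bond shows a charge of 0.32 e on C4 at the reactant end of the path, and then a charge of 0.27 e on C4 at the transition state. The other end shows a charge of 0.05 e on C3 at the reactant end of the path, and then a charge of 0.03 e on C3 at the transition state.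

The breaking bond itself has a C4-C3 bond order of 0.36, and C4-C3 stands at 63% of its change in bond order. The three remaining ring bonds carry a C4-C6 bond order of 1.30, a C7-C3 bond order of 1.32 and a C6-C7 bond order of 1.35. The blind forecast that the transition state would be central does not hold: this is a late transition state.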